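The ketene `Cl[C:6]([CH:5]=[C:7]=[O:8])=[O:1]` has an acid chloride group directly on its ketene unit. C6 bears the chlorine and the carbonyl oxygen O1, C5 bears one hydrogen and joins C6 to C7, and C7 is the ketene carbon, double-bonded to C5 and to O8. The ketone `C[C:9](c1cccc(C(F)(F)F)c1)=[O:2]` has its carbonyl carbon C9 double-bonded to O2, with a methyl group and a benzene ring on C9; the ring bears a trifluoromethyl group meta to C9. The change as drawn is `Cl[C:6]([CH:5]=[C:7]=[O:8])=[O:1].C[C:9](c1cccc(C(F)(F)F)c1)=[O:2]>>C[C@@:9]1(c2cccc(C(F)(F)F)c2)[O:1][C:6](Cl)=[CH:5][C:7](=[O:8])[O:2]1`. Two bonds form, O1-C9 and C7-O2, and no bond breaks: the acid chloride oxygen O1 attaches to the ketone carbon C9, and the ketone oxygen O2 attaches to the ketene carbon C7. The product `C[C@:9]1(c2cccc(C(F)(F)F)c2)[O:2][C:7](=[O:8])[CH:5]=[C:6](Cl)[O:1]1` contains a six-membered ring, running C9, O1, C6, C5, C7, O2 and back to C9. The ketene supplies the four ring atoms O1, C6, C5 and C7, and the ketone supplies the two ring atoms C9 and O2. Inside that ring the drawn bonds rearrange: C6-C5 rises to a double bond, O1-C6 drops to a single bond, C5-C7 drops to a single bond, and C9-O2 drops to a single bond. C6 keeps its chlorine and ends as an alkene carbon joined to O1. C7 keeps O8 as its carbonyl oxygen and now also holds O2, an ester unit within the ring. C9 keeps its methyl group and its benzene ring, holds both ring oxygens and is drawn as a stereocentre of one configuration. How high is the barrier to this ring closure?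

Each number in a solvent rests on single points at the gas-phase geometries, in electronic energy at B3LYP-D3(BJ)/def2-SVP, and is set against the gas phase; the barrier is counted from the complex of the two partners; up to 0.5 kcal/mol counts as about the same. The calculation finds a barrier of 10.3 kcal/mol in the gas phase. Acetonitrile raises the barrier by 0.4 kcal/mol in the conductor-like model and lowers it by 0.3 kcal/mol in SMD: both count as about the same as in the gas phase. Toluene raises the barrier by 0.1 kcal/mol in the conductor-like model and lowers it by 0.5 kcal/mol in SMD: both count as about the same as in the gas phase. Between the two solvents in the conductor-like model the barrier differs by 0.3 kcal/mol, which counts as about the same. Charges are IAO charges. As drawn, the labelled atoms are C5, C6, C7, O1 and O8 of the ketene and C9 and O2 of the ketone: O1-C9 and C7-O2 form, C6-C5 rises to a double bond, O1-C6, C5-C7 and C9-O2 each drop to a single bond, and O8 stays the carbonyl oxygen on C7. At the transition state the labelled atoms bear 0.14 e more charge, signs aside, than at the reactant end of the path. Of every 100 steps computed alike whose labelled atoms bear over 0.10 e more charge, signs aside, at the transition state, acetonitrile in the conductor-like model lowers the barrier in 62, leaves it about the same in 21 and raises it in 17: this step is one of the 21 with about the same barrier; in SMD acetonitrile leaves this step's barrier about the same.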